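Question: for the ring closure `C=CC[N+:3](=[CH2:4])[O-:6].C[C:9](C(F)(F)F)=[CH2:2]>>C=CC[N:3]1[CH2:4][C@:9](C)(C(F)(F)F)[CH2:2][O:6]1`, what does a reader of the bare structures foresee for the barrier, for the lengths of the two new bonds and for the position of the saddle point, and what does the calculation say to each?

The forecaster thought at once of a dipole adding across an alkene in a single act. It reasoned that the dipole, plain at its carbon end and carrying only an allyl group on nitrogen, should be a small and reactive one. The forecaster judged the alkene to be electron-poor at the carbon that bears both the methyl and the trifluoromethyl group, and it thought that this same carbon would be hard to approach. The forecaster therefore expected the two new bonds to grow unequally. The oxygen end of the dipole should reach the unsubstituted methylene carbon easily, so the carbon-oxygen contact was expected to be the tighter one at the saddle point. The carbon-carbon contact to the doubly substituted carbon was expected to stay long. For the barrier, the forecaster argued that the trifluoromethyl group would make the alkene a better acceptor, while it thought that the double substitution would add cost. A middling climb from the complex was what it guessed. On position, the forecaster concluded that the saddle point would be early.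

Now the structures and the computed result. Partner A is `C=CC[N+:3](=[CH2:4])[O-:6]`, which bears N3, C4 and O6, and partner B is `[CH2:2]=[C:9](C)C(F)(F)F`, which bears C2 and C9. As drawn, C4-C9 forms and O6-C2 forms, and the product is a ring of five atoms made of N3, C4, C9, C2 and O6. The reacting atoms form a ring of five at the transition state as well, in the endo arrangement. Endo and exo go by the alkene's methyl group here, and not by its trifluoromethyl group. The optimised saddle point is marked by a single imaginary frequency of 391i cm-1.

The geometry comes next. On the carbon-carbon side the optimised structure has C4-C9 at 2.16 Å at the transition state. The forecast of 2.45 Å for C4-C9 came out 0.29 Å too long. On the oxygen side it has O6-C2 at 2.04 Å. For this contact, the forecast of 2.10 Å for O6-C2 came out 0.06 Å too long, which counts as a hit. When the ring is closed the calculation finds C4-C9 at 1.56 Å at the product end of the path and O6-C2 at 1.42 Å.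

For the height of the climb a convention is needed: what follows is electronic energy at ωB97M-V/def2-TZVP on geometries from B3LYP-D3(BJ)/def2-SVP in the gas phase wherever nothing else is named, with each barrier counted from the complex of the two partners. The saddle point then stands as an 18.6 kcal/mol barrier in electronic energy above the complex of the two partners at ωB97M-V/def2-TZVP//B3LYP-D3(BJ)/def2-SVP in the gas phase. As to that height, the blind forecast of 14.5 kcal/mol for the barrier in electronic energy above the complex of the two partners at ωB97M-V/def2-TZVP//B3LYP-D3(BJ)/def2-SVP in the gas phase came out 4.1 kcal/mol too low. Over the whole step the computed change is a reaction energy of -26.9 kcal/mol in electronic energy between the minima at the two ends of the path at ωB97M-V/def2-TZVP//B3LYP-D3(BJ)/def2-SVP in the gas phase.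

The remaining question is where along the way the saddle point lies, and this is read from the bonds themselves. A word on terms: by bond order is meant the Wiberg bond order in the IAO basis, by charge the IAO charge, at B3LYP-D3(BJ)/def2-SVP. In these terms C4-C9 has made 41% of its change in bond order at the transition state, and O6-C2 has made 42% of its change in bond order. Inside the two partners the calculation shows a C4-N3 bond order of 1.37, a C9-C2 bond order of 1.44 and an N3-O6 bond order of 1.21. The two forming bonds have made 41% of their change in bond order on average. On the position of the transition state, the blind forecast that the transition state would be early does not hold: the saddle point is central.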